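Acetyl, methyl and acetylamino groups sit on or next to the reacting atoms in `CC(=O)[N-:8][N+:3](C)=[CH2:6].CC(=O)N[CH:1]=[CH2:2]>>CC(=O)N[C@H:1]1[CH2:6][N:3](C)[N:8](C(C)=O)[CH2:2]1`. The step drawn here, read from left to right, is a 1,3-dipolar cycloaddition of an azomethine imine to an alkene. The azomethine imine, `CC(=O)[N-:8][N+:3](C)=[CH2:6]`, is a neutral molecule built on the chain C6, N3, N8, with a formal positive charge on N3 and a formal negative charge on N8. C6 is an unsubstituted methylene end, doubly bonded to N3. N3 bears a methyl group as well as its single bond to N8. N8 bears the acetyl group, attached through the carbonyl carbon, and carries no hydrogen. The alkene, `CC(=O)N[CH:1]=[CH2:2]`, has one substituent on its double bond between C1 and C2. C1 bears one hydrogen and the nitrogen of an acetylamino group, and that nitrogen keeps a hydrogen of its own. C2 is an unsubstituted methylene end. Two bonds form and none breaks. C6-C1 forms between the methylene end of the azomethine imine and the substituted carbon of the alkene. N8-C2 forms between the acetylated nitrogen and the methylene end of the alkene. C6-N3 drops to a single bond, and C1-C2 drops to a single bond. The product, `CC(=O)N[C@H:1]1[CH2:6][N:3](C)[N:8](C(C)=O)[CH2:2]1`, is uncharged and holds a new five-membered ring with two adjacent nitrogens, in which C1 is a stereocentre bearing the acetylamino group, N3 bears the methyl group and N8 bears the acetyl group. Barriers from the separated molecules, in electronic energy, in the gas phase, on geometries optimised at B3LYP-D3(BJ)/def2-SVP. This step's barrier reads 17.7 kcal/mol at B3LYP/def2-SVP and 7.9 kcal/mol at B3LYP-D3(BJ)/def2-SVP, a move by -9.8 kcal/mol. Eight of ten of the 95 steps of its class computed alike show a move between -10.3 kcal/mol and -8.2 kcal/mol, with a median of -9.6 kcal/mol: this step lies inside that span. The barrier at B3LYP/def2-SVP with the class's median added came within 1.4 kcal/mol of the barrier at B3LYP-D3(BJ)/def2-SVP in eight of ten or more of these steps: allow for as much on a next step of the class. On this step itself 17.7 kcal/mol with the median added gives 8.1 kcal/mol, 0.2 kcal/mol from the 7.9 kcal/mol at B3LYP-D3(BJ)/def2-SVP: within that allowance.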